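`C/[CH:9]=[CH:7]/[CH:2]=[CH:1]/C#N.N#C[C:3]#[CH:5]>>C[C@@H:9]1[CH:7]=[CH:2][C@H:1](C#N)[C:3](C#N)=[CH:5]1`

`CO/[CH:1]=[CH:2]/[CH:7]=[CH:9]/C.N#C[C:3]#[CH:5]>>CO[C@@H:1]1[CH:2]=[CH:7][C@H:9](C)[CH:5]=[C:3]1C#N`

One class holds both reactions shown: taken from left to right as drawn, either one is a Diels-Alder reaction with an alkyne as the dienophile.

Constant across both: the alkyne `[CH:5]#[C:3]C#N`, with a cyano group on C3 and a hydrogen on C5, and a four-carbon diene chain running C9, C7, C2, C1, with a methyl group on C9. Left-hand side of the cyano member: that alkyne plus the diene `C/[CH:9]=[CH:7]/[CH:2]=[CH:1]/C#N`. Left-hand side of the methoxy member: that alkyne plus the diene `C/[CH:9]=[CH:7]/[CH:2]=[CH:1]/OC`. Right-hand side: one molecule each, `C[C@@H:9]1[CH:7]=[CH:2][C@H:1](C#N)[C:3](C#N)=[CH:5]1` for the cyano member and `CO[C@@H:1]1[CH:2]=[CH:7][C@H:9](C)[CH:5]=[C:3]1C#N` for the methoxy member, each with a six-membered ring of C9, C7, C2, C1, C3 and C5. New on the right in both: C9-C5 forms and C1-C3 forms. Gone from the left: C9-C7 drops to a single bond, C2-C1 drops to a single bond, and the C5-C3 triple bond drops to a double bond. C7-C2 rises to a double bond. The one changed group is on C1: a cyano group in the cyano member, a methoxy group, attached through its oxygen, in the methoxy member. On the left it stands directly on C1, the diene end, an atom whose bonds change. On the right it is still directly on C1, now a ring atom carrying the new bond to C3, and C3 bears the alkyne's cyano group.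

The structures of reactants and products were optimised once, in the gas phase, and both media use them; one definition serves both members: right-hand side less left-hand side, taken between the separate, relaxed molecules of the two sides; neither the kind of energy nor the level changes: each number is an electronic reaction energy at B3LYP-D3(BJ)/def2-SVP; lower means more negative or less positive, and a lower member is named only where the two differ by more than 1.0 kcal/mol.

For the reaction energy in the gas phase the calculation returns -55.6 kcal/mol for the cyano member and -59.2 kcal/mol for the methoxy member, so that the methoxy member lies 3.6 kcal/mol lower.

The cyano member's reaction energy in a conductor-like polarizable continuum model of acetonitrile amounts to -55.2 kcal/mol, the methoxy member's to -59.3 kcal/mol: a difference of 4.1 kcal/mol, and the methoxy member lies lower.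

Run the methoxy member's reaction forwards and the cyano member's backwards, on paper: the energy of that exchange is the methoxy member's reaction energy less the cyano member's.

The step from the gas phase to the conductor-like model of acetonitrile changes the reaction energy of the cyano member by +0.4 kcal/mol and that of the methoxy member by -0.1 kcal/mol; the difference reads -3.6 kcal/mol in the gas phase and -4.1 kcal/mol in the conductor-like model of acetonitrile and so changes by 0.5 kcal/mol.

For 67 pairs from 89 reactions of the class, this change of medium shifts a reaction energy by 1.1 kcal/mol and the difference within a pair by 0.4 kcal/mol, median sizes; in eight pairs out of ten the difference changes by at most 0.9 kcal/mol; ranking is possible in the gas phase for 53 pairs: in the conductor-like model of acetonitrile the ranking comes out the same in 46, opposite in none, too close to call in 7; that count includes this pair.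

For one more pair from the class, the difference in the gas phase is kept as the estimate in the conductor-like model of acetonitrile, with 0.9 kcal/mol either way covering eight cases out of ten; of the 53 ranked pairs the ranking survives in 46; one reaction energy alone shifts by 1.1 kcal/mol in the median, at least double the 0.4 kcal/mol of a difference; agreement between the two settings is counted; the accuracy of the continuum model is a separate matter.

The rule, applied to this pair, misses by 0.5 kcal/mol, within the 0.9 kcal/mol allowed; in the gas phase as in the conductor-like model of acetonitrile, the lower reaction energy belongs to the methoxy member.

How often such an estimate holds was counted on some computed cases of the class; for further cases it may hold less often.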